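A: How high is the barrier for this step?

B: Take the drawing first: `[Au+:2]<-1(<-[P:5](C(C)(C)C)(C)C(C)(C)C)<-[C:6](#[C:7]1c1ccc(O)c(C(c2[nH:3]c(Cl)c(Cl)c2)=O)c1[OH:4])C>>[Au:2](<-[P:5](C(C)(C)C)(C(C)(C)C)C)[c:7]1[c:6]([oH+:4]c2c1ccc(O)c2C(=O)c1[nH:3]c(c(c1)Cl)Cl)C`

A: What sits on the metal?

B: The ligands of Au2 at the start include di-tert-butylmethylphosphine, and the same gold atom holds C6-C7 side-on. That alkyne carries a methyl group at C6 and an aryl ring at C7. The hydroxyl O4-H4 sits on the ring carbon beside the one carrying C7, and a ketone links that ring to a dichloropyrrole whose N3 carries a hydrogen.

A: And what happens?

B: The step is the closure of a five-membered ring by a neighbouring heteroatom on a gold-bound alkyne. In the drawing C6-O4 forms while Au2-C6 breaks. A neural network potential named OrbMol v2 gave both energies and geometries. The whole carries a single positive charge overall, and no counterion was included.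

A: What was forecast?

B: The forecaster had the structures, the type of step, the method and a remark on the start, and no number. The forecaster judged the phosphine a strong donor that left the cationic gold only moderately electrophilic, and took its bulk to point away from the ring closure. It also reckoned that the phosphine would stabilise the vinyl gold product, with C7 a firm sigma partner opposite P5. The forecaster judged O4 a weak nucleophile, its lone pairs spread into the aryl ring, the acyl group withdrawing electrons, and its proton probably held in a hydrogen bond to the ketone that had to distort as O4 turned towards C6. It reasoned that the closure also forced an awkward approach angle, though the methyl group helped C6 hold positive charge as gold slipped towards C7. With nothing present to remove the proton, the forecaster took the product for a strongly acidic oxonium, offset in part by released alkyne strain (a mistake, as this acyclic alkyne is essentially unstrained), the new sigma bond and the furan-type ring, and so settled on a moderate barrier and a mildly uphill step. From an uphill step it expected a moderately late saddle point, with C6-O4 still longer than the final bond and Au2-C6 stretched through slippage.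

A: What did the calculation do?

B: OrbMol v2 was fitted to ωB97M-V/def2-TZVPD; a small network trained at this level on similar steps corrected its electronic energies.

A: And the barrier?

B: Values are gas-phase electronic energy, measured from the starting form, unless noted. The calculation gives an activation barrier of 20.1 kcal/mol in electronic energy. A single starting conformer underlies the barrier. On the barrier in electronic energy the forecaster offered 14.0 kcal/mol, which is 6.1 kcal/mol too low. The second minimum sits 17.7 kcal/mol above the first in electronic energy. On end minus start in electronic energy the forecaster said 5.0 kcal/mol, which is 12.7 kcal/mol too low. The profile also holds a barrier of 2.4 kcal/mol in electronic energy for the way back. In one direction, forward or back, the barrier lies near the error of the method. This is one step of the cycle, from a complex treated as formed. A second figure stands beside these: 21.4 kcal/mol as the free energy of activation at 298 K and one atmosphere (Grimme's treatment of low modes). In free energy at 298 K, end minus start is 20.1 kcal/mol. The thermal terms were taken from the potential without the correction.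

A: What does the saddle point look like?

B: C6-O4 runs from 1.85 Å in the transition structure to 1.53 Å in the product form. The forecast of 1.90 Å for C6-O4 at the saddle proved 0.05 Å too long. Au2-C6 comes to 2.95 Å in the transition state, against 2.28 Å in the reactant form and 3.05 Å in the product form. For Au2-C6 at the saddle the guess was 2.65 Å, 0.30 Å too short. In the reactant form Au2-C7 is 2.31 Å, at the saddle point 2.09 Å, in the product form 2.07 Å. C7-C6 moves from 1.22 Å through 1.29 Å at the transition state to 1.33 Å. The angle Au2-C7-C6 reads 120° in the transition state, against 74° in the reactant form and 126° in the product form.

A: And the hydroxyl hydrogen?

B: The contact H4···N3 is 2.4 Å in the reactant form, 1.8 Å at the saddle and 1.7 Å in the product form.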